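Two bonds have to be made in `O=c1o[cH:5][cH:9][cH:8][cH:4]1.COC[C:7](C(=O)OC)=[CH2:6]>>COC[C@:7]1(C(=O)OC)[C@@H:4]2C(=O)O[C@@H:5]([CH:9]=[CH:8]2)[CH2:6]1`, C4-C7 and C5-C6, and no atom loses a neighbour. The diene is the pyrone `O=c1[cH:4][cH:8][cH:9][cH:5]o1`, a six-membered ring that runs from the carbonyl carbon through C4, C8, C9 and C5 to the ring oxygen and back to the carbonyl carbon. Its two ends are C4, bonded to the carbonyl carbon, and C5, bonded to the ring oxygen. The dienophile is `[CH2:6]=[C:7](COC)C(=O)OC`: C6 is an unsubstituted methylene end, and C7 carries both the ester group and the methoxymethyl group. Read from the labels, C7 attaches to C4 and C6 attaches to C5, so the carbon with the two substituents comes to stand next to the lactone carbonyl carbon's neighbour, and the methylene carbon next to the carbon that holds the ring oxygen. No hydrogen moves anywhere in this step. Four further bonds change order in the same step: C7-C6 drops to a single bond, C4-C8 and C9-C5 drop to single bonds, and C8-C9 rises to a double bond. The product `COC[C@@:7]1(C(=O)OC)[CH2:6][C@@H:5]2[CH:9]=[CH:8][C@H:4]1C(=O)O2` is a bridged bicyclic lactone with C4 and C5 as bridgeheads. Three bridges of two atoms each join them: C8 and C9, C7 and C6, and the lactone carbonyl carbon with the ring oxygen. The new all-carbon ring runs C4, C7, C6, C5, C9, C8 and has six members. C7 ends with four carbon neighbours, C4 and C5 each keep one hydrogen, and the drawn product has C4, C5 and C7 as stereocentres. The only carbon-carbon double bond left in the product is C8-C9. At the saddle point the carbonyl group conjugated with the dienophile's reacting double bond is s-cis to that bond.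

No structure was relaxed in a solvent: each number there rests on single points at the gas-phase geometries and is set against the gas phase; energies are electronic, at B3LYP-D3(BJ)/def2-SVP, the barrier counted from the complex of the two partners; 0.5 kcal/mol or less counts as about the same. The calculation finds a barrier of 21.2 kcal/mol in the gas phase. With the conductor-like model, acetonitrile lowers the barrier by 0.4 kcal/mol; toluene lowers it by 0.3 kcal/mol: both count as about the same as in the gas phase. With SMD, acetonitrile lowers the barrier by 0.8 kcal/mol; toluene lowers it by 0.5 kcal/mol: the second counts as about the same as in the gas phase. Which of the two continuum models is used, the conductor-like one or SMD, moves the barrier by no more than 0.5 kcal/mol for either solvent. By charge is meant the IAO charge. The labelled atoms are, as drawn, the pyrone ring carbons C4, C8, C9 and C5 and the alkene carbons C6 and C7, and at them C4-C7 and C5-C6 form, C4-C8, C9-C5 and C7-C6 drop to single bonds, and C8-C9 rises to a double bond. The labelled atoms bear about as much charge, whatever its sign, at the transition state as at the reactant end of the path. In every 100 steps computed alike whose labelled atoms bear about as much charge, signs aside, at the transition state, acetonitrile in the conductor-like model lowers the barrier in 47, raises it in 18 and leaves it about the same in 35: this step belongs to the 35 with about the same barrier; in SMD acetonitrile lowers this step's barrier.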